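The forecaster thought at once of a concerted transfer of two hydrogen atoms through a cyclic transition state. It pictured a group-transfer pericyclic process in which one molecule hands a vicinal pair of hydrogens to the other. Partner A is `[H]/N=C(/C)[CH:6]=[CH2:1]`, which bears C1, H6, H1 and C6, and partner B is `C=[C:2]=[CH2:8]`, which bears C2 and C8. In partner A, C6 carries H6 and is joined to the carbon of the carbon-nitrogen double bond, while C1 is the terminal carbon and carries H1 beside its other hydrogen. In partner B, C2 is the central carbon of the cumulated system and C8 is one of its two terminal carbons. H6 passes from C6 to C2, and H1 passes from C1 to C8. Thus C8-H1 and C2-H6 form, while C1-H1 and C6-H6 break. C8-C2 drops to a single bond, and C6-C1 is drawn as a triple bond in the product. The reacting atoms form a ring of six atoms at the transition state.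

The forecaster reasoned that stripping two hydrogens from the alkene unit of partner A would cost a great deal. It reasoned that saturating one cumulated double bond of partner B would pay back a comparable amount. The forecaster argued that conjugation of the new triple bond with the carbon-nitrogen double bond would add a little stabilization. With such a balanced driving force the transition state should sit near the middle of the path, and neither partner should run far ahead. The forecaster judged that four changes at carbon-hydrogen bonds and the rehybridization of both partners would all have to be paid for in one event. It expected the central carbon of partner B to pick up a hydrogen eagerly, and that should ease the climb somewhat relative to a simple alkene as acceptor. In the transition state the breaking C6-H6 bond should be clearly stretched, and the forming C8-H1 bond should be a bit longer still.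

Now to the computed structures and energies. The level is ωB97M-V/def2-TZVP//B3LYP-D3(BJ)/def2-SVP in the gas phase and the energies are given in electronic energy, unless something else is named; a barrier is counted from the complex of the two partners. Bond orders are Wiberg bond orders in the IAO basis and charges are IAO charges, at B3LYP-D3(BJ)/def2-SVP. The optimised saddle point has a single imaginary frequency of 1282i cm-1, and the path has a single stage. The orbitals of the two partners come next. Partner A has the HOMO of partner A at -7.0 eV at B3LYP-D3(BJ)/def2-SVP and the LUMO of partner A at -1.3 eV at B3LYP-D3(BJ)/def2-SVP. Partner B has the HOMO of partner B at -7.4 eV at B3LYP-D3(BJ)/def2-SVP and the LUMO of partner B at 0.2 eV at B3LYP-D3(BJ)/def2-SVP. Across the two partners, the gap from the HOMO of partner B to the LUMO of partner A at B3LYP-D3(BJ)/def2-SVP, 6.1 eV, is smaller than the gap from the HOMO of partner A to the LUMO of partner B at B3LYP-D3(BJ)/def2-SVP, 7.3 eV. Charge passes between them at the saddle point: partner A has given up 0.11 e of charge at the transition state, and partner B has taken up 0.11 e of charge at the transition state. C2 carries 0.04 e on C2 at the reactant end of the path and -0.07 e on C2 at the transition state.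

The step as a whole comes with a reaction energy in electronic energy between the minima at the two ends of the path at ωB97M-V/def2-TZVP//B3LYP-D3(BJ)/def2-SVP in the gas phase that comes to 1.7 kcal/mol. To reach the saddle point each partner must be deformed, and the two deformed partners then interact. The 59.9 kcal/mol of electronic energy to distort partner A, the 23.4 kcal/mol of electronic energy to distort partner B and the electronic interaction energy of -32.3 kcal/mol between them add up to the barrier of 51.0 kcal/mol in electronic energy above the separated molecules at B3LYP-D3(BJ)/def2-SVP in the gas phase. Of the two deformations, the electronic distortion energy of partner A at B3LYP-D3(BJ)/def2-SVP in the gas phase, 59.9 kcal/mol, is larger than that of partner B, 23.4 kcal/mol. The step itself comes out as a 60.1 kcal/mol barrier in electronic energy above the complex of the two partners at ωB97M-V/def2-TZVP//B3LYP-D3(BJ)/def2-SVP in the gas phase. The blind forecast of 45.0 kcal/mol for the barrier in electronic energy above the complex of the two partners at ωB97M-V/def2-TZVP//B3LYP-D3(BJ)/def2-SVP in the gas phase lies 15.1 kcal/mol under the calculated value.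

At the terminal carbon of partner B, the structure has C8-H1 at 1.46 Å at the transition state, on its way to C8-H1 at 1.10 Å at the product end of the path. The blind forecast of 1.42 Å for C8-H1 at the transition state is 0.04 Å shorter than the calculated value and counts as a hit. Partner A starts with C6-H6 at 1.10 Å at the reactant end of the path and stands with C6-H6 at 1.46 Å at the transition state. The forecast of 1.38 Å for C6-H6 is 0.08 Å shorter than the calculated value and counts as a hit. For the remaining two bonds, C2-H6 at the transition state, 1.27 Å, and C1-H1, 1.29 Å, are about the same.

Bond orders describe how far each change has come. The bond order of C2-H6 at the transition state, 0.56, is larger than that of C8-H1, 0.40, and the bond order of C6-H6 at the transition state, 0.36, is smaller than that of C1-H1, 0.55. The carbon skeleton has C6-C1 with a bond order of 2.24 at the transition state and C8-C2 with a bond order of 1.32. For the forming bonds, C8-H1 has covered 42% of the way to its product bond order, and C2-H6 has covered 59% of the way to its product bond order. For the breaking bonds, C1-H1 has covered 43% of the way to its product bond order, and C6-H6 has covered 62% of the way to its product bond order. On average the four forming and breaking bonds stand at 52% of their change in bond order. As to the position of the saddle point on the path, the blind forecast that the transition state would be central holds: this is a central transition state.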